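Notes to self, reading the drawing `CO[C:4]1=[C:1](C(F)(F)F)[CH2:3][S:6](=O)(=O)[CH2:8]1>>CO[C:4]([C:1](C(F)(F)F)=[CH2:3])=[CH2:8].O=[S:6]=O` from the left: a methoxy group sits on C4 and a trifluoromethyl group on C1, and these two carbons share the ring double bond. C3 and C8 are methylene carbons with two hydrogens each. C3 is attached to C1, which puts the trifluoromethyl group one atom away from it, and C8 is attached to C4, which puts the methoxy group one atom away from it. S6 sits between C3 and C8 and carries two doubly bonded oxygens. The reactant is a single five-membered ring of four carbons and one sulfur.

Now the change. C3-S6 and C8-S6 both break, and S6 leaves with its two oxygens as sulfur dioxide. In the carbon part, C3-C1 and C4-C8 each rise to a double bond and C1-C4 drops to a single bond, which leaves an open four-carbon chain with C3 and C8 as its methylene ends.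

A card (the numbers of one class's reactions, counted together) of this reaction's class rests on 34 reactions that we have computed ourselves; each is, as drawn, a cheletropic loss of sulfur dioxide from a 3-sulfolene to a diene; all of them start from a 3,4-disubstituted 3-sulfolene with a chloro, methoxy, methoxycarbonyl or trifluoromethyl group on a double-bond carbon of the ring; in all they have 9 to 13 non-hydrogen atoms. From member to member of the card the group on the other double-bond carbon changes. Measured from the minimum at the reactant end of the path, every barrier here is an electronic energy at ωB97M-V/def2-TZVP//B3LYP-D3(BJ)/def2-SVP in the gas phase. Eight of ten barriers of the card lie between 30.8 kcal/mol and 35.3 kcal/mol; the median is 33.9 kcal/mol. Estimating each member by the median of all the others gives a mean absolute error of 1.7 kcal/mol, and 68% of the members come out within two kcal/mol. Left out in its turn, this reaction is given 34.0 kcal/mol. Computed for this reaction itself, the barrier is 31.4 kcal/mol. Against the card's middle eight tenths this barrier lies inside the span. The estimate is 2.6 kcal/mol too high; this miss is larger than the card's mean error, 1.7 kcal/mol. The two breaking bonds go by length on the card: the shorter of each reaction with the shorter ones, the longer with the longer; at the saddle point, the card has the shorter breaking bond (C8-S6 here) between 2.07 Å and 2.23 Å in eight of ten reactions and estimates 2.20 Å; calculated: 2.12 Å; the card has the longer breaking bond (C3-S6 here) between 2.36 Å and 2.42 Å in eight of ten reactions and estimates 2.40 Å; calculated: 2.39 Å.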